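Student: Which number is the barrier of this step, when one saddle point can be quoted in several ways?

Tutor: Start from the bonds that the drawing demands in `FC(F)(F)O[c:6]1nc[cH:1][n:7][n:2]1.O=[N+]([O-])c1cccc([C:8]#[CH:9])c1>>O=[N+]([O-])c1cccc(-[c:8]2[c:6](OC(F)(F)F)nc[cH:1][cH:9]2)c1.[N:7]#[N:2]`: C6-C8 and C1-C9 form, C6-N2 and N7-C1 break. C6 carries the trifluoromethoxy group, and C8 carries the nitrophenyl ring. N2 and N7 leave as dinitrogen. The starting ring is six-membered, and so is the ring of the product.

As drawn, from left to right, this step is a Diels-Alder reaction of a triazine or pyridazine with an alkyne in which dinitrogen leaves in the same kinetic step. From the saddle point the path followed at this level leads down to the aromatic ring and dinitrogen and passes the bicyclic adduct's geometry without stopping at a minimum.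

So there is one saddle point to talk about. How high does it stand above the separated molecules? How far does that height move with the kind of energy, with the level and with the medium?

One convention comes ahead of any energy: unless the sentence names something else, read every energy as electronic energy at ωB97M-V/def2-TZVP on geometries from B3LYP-D3(BJ)/def2-SVP in the gas phase and every barrier as measured from the separated molecules. On that footing, the calculation gives a 23.7 kcal/mol barrier at ωB97M-V/def2-TZVP//B3LYP-D3(BJ)/def2-SVP in the gas phase, in electronic energy, above the separated molecules.

Now walk through the kinds of energy, beginning from that bare electronic value. The zero-point term brings us to a 24.1 kcal/mol barrier at ωB97M-V/def2-TZVP//B3LYP-D3(BJ)/def2-SVP in the gas phase, in electronic energy with zero-point energy, above the separated molecules. Next in line stands a 23.8 kcal/mol barrier at ωB97M-V/def2-TZVP//B3LYP-D3(BJ)/def2-SVP in the gas phase, in enthalpy, above the separated molecules. The enthalpy of activation is the enthalpy difference between the saddle point and the starting molecules at a given temperature, with zero-point and thermal energy included. Free energy is the next kind, and here the saddle point stands at a 37.7 kcal/mol barrier at ωB97M-V/def2-TZVP//B3LYP-D3(BJ)/def2-SVP in the gas phase, in free energy (harmonic, 1 atm), above the separated molecules. A separate treatment of the low modes gives a 39.0 kcal/mol barrier at ωB97M-V/def2-TZVP//B3LYP-D3(BJ)/def2-SVP in the gas phase, in free energy (low modes after Grimme, 1 atm), above the separated molecules. The standard state is the remaining choice. For the harmonic treatment, that choice leads to a 35.8 kcal/mol barrier at ωB97M-V/def2-TZVP//B3LYP-D3(BJ)/def2-SVP in the gas phase, in free energy (harmonic, 1 M), above the separated molecules. For the low modes after Grimme, it leads to a 37.1 kcal/mol barrier at ωB97M-V/def2-TZVP//B3LYP-D3(BJ)/def2-SVP in the gas phase, in free energy (low modes after Grimme, 1 M), above the separated molecules.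

What do other levels say about the same structures? On the geometries optimised at B3LYP-D3(BJ)/def2-SVP, the saddle point's and those of the minima on both sides, the barrier in electronic energy above the separated molecules in the gas phase comes to 17.6 kcal/mol at B3LYP-D3(BJ)/def2-SVP, 27.7 kcal/mol at B3LYP/6-31G(d), 21.4 kcal/mol at M06-2X/6-311+G(d,p), 18.7 kcal/mol at PBE0-D3(BJ)/def2-TZVP and 23.7 kcal/mol at ωB97M-V/def2-TZVP. Each level can also be set against the one that supplied the geometries. For the first comparison, going from B3LYP-D3(BJ)/def2-SVP to B3LYP/6-31G(d)//B3LYP-D3(BJ)/def2-SVP, in electronic energy in the gas phase, raises the barrier, counted from the separated molecules, by 10.1 kcal/mol. Then, going from B3LYP-D3(BJ)/def2-SVP to M06-2X/6-311+G(d,p)//B3LYP-D3(BJ)/def2-SVP, in electronic energy in the gas phase, raises the barrier, counted from the separated molecules, by 3.8 kcal/mol. The third comparison runs like this: going from B3LYP-D3(BJ)/def2-SVP to PBE0-D3(BJ)/def2-TZVP//B3LYP-D3(BJ)/def2-SVP, in electronic energy in the gas phase, raises the barrier, counted from the separated molecules, by 1.1 kcal/mol.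

And what does a continuum medium do to the saddle point? For acetonitrile, going from the gas phase to a conductor-like polarizable continuum model of acetonitrile at B3LYP-D3(BJ)/def2-SVP, in electronic energy, raises the barrier, counted from the separated molecules, by 1.3 kcal/mol. Beside that, going from the gas phase to the SMD (solvation model based on density) continuum model of acetonitrile at B3LYP-D3(BJ)/def2-SVP, in electronic energy, raises the barrier, counted from the separated molecules, by 1.6 kcal/mol. For toluene, going from the gas phase to a conductor-like polarizable continuum model of toluene at B3LYP-D3(BJ)/def2-SVP, in electronic energy, moves the barrier, counted from the separated molecules, by 0.8 kcal/mol: the two values count as about the same. Beside that, going from the gas phase to the SMD (solvation model based on density) continuum model of toluene at B3LYP-D3(BJ)/def2-SVP, in electronic energy, raises the barrier, counted from the separated molecules, by 1.8 kcal/mol.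

Where does the step lead? The step shows a reaction energy of -92.3 kcal/mol at B3LYP-D3(BJ)/def2-SVP in the gas phase, in electronic energy, between the minima at the two ends of the path. The step has a reaction energy of -96.2 kcal/mol at ωB97M-V/def2-TZVP//B3LYP-D3(BJ)/def2-SVP in the gas phase, in electronic energy, between the minima at the two ends of the path.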